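A forecaster working blind had the structures in front of it, together with the bonds that change, the level and the medium, but no number of the calculation. The step as drawn is `COC(=O)[C:9]1=[C:8](OC)[CH2:3][C:7](=O)[O:5][CH2:4]1>>COC(=O)[C:9]([C:8](OC)=[CH2:3])=[CH2:4].O=[C:7]=[O:5]`. As drawn, from left to right, this step is a retro-hetero-Diels-Alder loss of carbon dioxide from a 3,6-dihydro-2-pyranone to a diene. The reactant `COC(=O)[C:9]1=[C:8](OC)[CH2:3][C:7](=O)[O:5][CH2:4]1` is a six-membered lactone. Walking round its ring from the methylene carbon C3, one meets C8, which bears the methoxy group, then C9, which bears the methyl ester group, then the methylene carbon C4, the ring oxygen O5 and the carbonyl carbon C7, which closes back onto C3. The bonds C3-C7 and C4-O5 break. C3-C8 rises to a double bond, C9-C4 rises to a double bond, and C8-C9, the double bond of the ring, drops to a single bond. O5-C7 gains double-bond character. What leaves the ring is carbon dioxide `O=[C:7]=[O:5]`, built from C7, O5 and the carbonyl oxygen on C7; what stays is the diene `C=C(OC)C(=C)C(=O)OC`, with the methoxy group and the ester group on its two inner carbons.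

The forecaster reasoned that the barrier would come from two sigma bonds loosening at once through a cyclic electron array. It reasoned that the methoxy group on C8 would ease that cost somewhat, and that entropy would help the free-energy barrier. The forecaster assumed that both ring bonds would be clearly stretched at the transition state, each to a length of its own. The forecaster expected a central transition state, because the conjugation of the diene would be incomplete there.

For the energies, what follows is free energy (low modes after Grimme, 1 atm) at B3LYP-D3(BJ)/def2-TZVP on geometries from B3LYP-D3(BJ)/def2-SVP in the gas phase wherever nothing else is named, with each barrier counted from the reactant at its lowest located minimum. With the saddle point and the minima on both sides kept as optimised at B3LYP-D3(BJ)/def2-SVP, the barrier in free energy (low modes after Grimme, 1 atm) above the reactant at its lowest located minimum in the gas phase comes to 30.8 kcal/mol at B3LYP-D3(BJ)/def2-SVP, 36.2 kcal/mol at M06-2X/def2-TZVP, 33.3 kcal/mol at PBE0-D3(BJ)/def2-TZVP, 32.7 kcal/mol at ωB97X-D/6-311+G(d,p) and 27.6 kcal/mol at B3LYP-D3(BJ)/def2-TZVP. The blind forecast of 33.0 kcal/mol for the barrier in free energy (low modes after Grimme, 1 atm) above the reactant at its lowest located minimum at B3LYP-D3(BJ)/def2-TZVP//B3LYP-D3(BJ)/def2-SVP in the gas phase was 5.4 kcal/mol too high. For the step as a whole, the calculation arrives at a reaction energy in free energy (low modes after Grimme, 1 atm) between the separate, relaxed molecules of the two sides at B3LYP-D3(BJ)/def2-TZVP//B3LYP-D3(BJ)/def2-SVP in the gas phase that comes to -18.2 kcal/mol.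

How far do the two ring bonds stretch on the way to the saddle point? The path opens with C3-C7 measuring 1.53 Å at the reactant end of the path, and the optimised saddle point has C3-C7 measuring 1.72 Å at the transition state. The forecast of 2.20 Å for C3-C7 was 0.48 Å too long. The bond to the ring oxygen starts from C4-O5 measuring 1.44 Å at the reactant end of the path and reaches C4-O5 measuring 2.25 Å at the transition state. The forecast of 2.05 Å for C4-O5 was 0.20 Å too short.

The next question is how much of each bond remains at the saddle point. For this, by bond order is meant the Wiberg bond order in the IAO basis, by charge the IAO charge, at B3LYP-D3(BJ)/def2-SVP. The ring oxygen goes from a charge of -0.32 e on O5 at the reactant end of the path to a charge of -0.46 e on O5 at the transition state. The two breaking bonds stand at a C3-C7 bond order of 0.67 and a C4-O5 bond order of 0.25. The bonds of the emerging diene ends and of the emerging carbon dioxide show a C3-C8 bond order of 1.20, a C9-C4 bond order of 1.53 and an O5-C7 bond order of 1.51. In the centre of the diene stands a C8-C9 bond order of 1.23. On the scale of the whole change, C3-C7 stands at 29% of its change in bond order, while C4-O5 stands at 73% of its change in bond order. The two breaking bonds have made 51% of their change in bond order on average, with a synchronicity of 0.57 at the transition state. The blind forecast that the transition state would be central holds: the transition state is central.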